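`O=[C:3]1[CH:4]=[C:9](C2OCCO2)[C@H:7]1Cl`

Take a pencil, draw the reactant and read off what sits where. You have a four-membered ring made of C3, C4, C9 and C7. C3 carries the carbonyl oxygen. On one side of it lies C7, a saturated carbon with a chlorine and a hydrogen. On the other side lies C4, which has one hydrogen and a double bond to C9. C9 carries a dioxolane ring, five atoms with two oxygens, joined through the carbon between those oxygens. So the chlorine stands right next to the carbonyl carbon, and the dioxolane stands on the ring carbon diagonal to C3.

The step as drawn runs `O=[C:3]1[CH:4]=[C:9](C2OCCO2)[C@H:7]1Cl>>O=[C:3]=[CH:4]/[C:9](C1OCCO1)=[CH:7]/Cl`.

What has to change? Compare the two sides atom by atom. The same atoms appear left and right, and nothing is lost or added. C3-C7 breaks, so the four-membered ring is lost. C3-C4 rises to a double bond. C3 then has two double bonds, one to oxygen and one to C4. C9-C7 rises to a double bond. C4-C9 drops to a single bond. Write the open chain out and you can walk along it: oxygen, C3, C4, C9, C7, chlorine. The chlorine remains on C7, the dioxolane remains on C9, and that five-membered ring takes no part in any of the changes.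

As drawn, from left to right, this step is an electrocyclic ring opening of a cyclobutenone to a vinylketene.

What should you expect from the structures alone? The forecaster reasoned that four electrons would move in a cycle, so the opening should pass through one concerted transition state with no intermediate. The forecaster expected the chlorine on C7 to rotate outward and bring the barrier below that of the parent cyclobutenone. It assumed that the dioxolane group on C9 would leave the barrier roughly where the chlorine put it. The forecaster judged that the opening would be close to thermoneutral, so the transition state should lie near the middle of the path.

Now to the calculation, and to what you can follow along the path. Unless something else is named, an energy here is an electronic energy at B3LYP-D3(BJ)/def2-SVP in the gas phase, and a barrier is counted from the minimum at the reactant end of the path. Bond orders are Wiberg bond orders in the IAO basis.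

The bond to keep your eye on is C3-C7, the one that has to break. Where does it stand on the way up? At 24% of the stretch of the path in which the bonds change the electronic energy at B3LYP-D3(BJ)/def2-SVP in the gas phase is 12.3 kcal/mol above the minimum at the reactant end of the path, with C3-C7 at 1.69 Å (bond order 0.81).

Now go to the top of the climb. Where along the stretch does the saddle point sit? The transition state lies at 62% of the stretch of the path in which the bonds change. How high is it? The climb comes out as a 22.4 kcal/mol barrier in electronic energy above the minimum at the reactant end of the path at B3LYP-D3(BJ)/def2-SVP in the gas phase. Beside that stands a 25.5 kcal/mol barrier in electronic energy above the minimum at the reactant end of the path at ωB97M-V/def2-TZVP//B3LYP-D3(BJ)/def2-SVP in the gas phase. The blind forecast of 27.0 kcal/mol for the barrier in electronic energy above the minimum at the reactant end of the path at B3LYP-D3(BJ)/def2-SVP in the gas phase lies 4.6 kcal/mol over the calculated value.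

And the position of the saddle point? The blind forecast that the transition state would be central holds: judged by how far the bond changes have come, the transition state is central. What of the breaking bond by itself? C3-C7 is half changed at 59% of the stretch of the path in which the bonds change. As for the shape of the path, the blind forecast that the path would run in one stage holds: along the path the bonds change in one stage.

Now cross to the other side of the saddle point and look at C3-C7 again. At 98% of the stretch of the path in which the bonds change the electronic energy at B3LYP-D3(BJ)/def2-SVP in the gas phase is 10.8 kcal/mol above the minimum at the reactant end of the path, with C3-C7 at 2.48 Å (bond order 0.10). The point at 98% of that stretch is not the path's end: its energy stands 14.5 kcal/mol above the minimum at the product end of the path. The calculation gives a -3.7 kcal/mol reaction energy in electronic energy between the minima at the two ends of the path at B3LYP-D3(BJ)/def2-SVP in the gas phase.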